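`Clc1cccc(-c2n[c:2]([C:6](=[O:4])[N:7]3[CH2:1]COCC[CH2:5]3)[cH:3]s2)c1Cl`

A: Start with the bond C6-N7, the one that turns here: `Clc1cccc(-c2n[c:2]([C:6](=[O:4])[N:7]3[CH2:1]COCC[CH2:5]3)[cH:3]s2)c1Cl`.

B: C6 carries O4 and is joined through C6-C2 to a thiazole ring. C3 on that ring bears a hydrogen and is bonded to the ring sulfur, and the far end of the thiazole holds a dichlorophenyl group.

A: The step is a turn around the carbon-nitrogen bond in a tertiary amide. N7 sits in a saturated ring that also contains an oxygen atom. C1 and C5 are the ring methylene carbons bonded to N7, and their arms reach the ring oxygen by paths of different length.

B: The source of both energies and geometries is OrbMol v2 (a neural network potential). The drawing leaves some matters open. Which of C1 and C5 faces O4, and does that change over the motion?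

A: At the start C5 stands on the side of O4, and at the end C1 does. The torsion O4-C6-N7-C5 is about 0° at the start, 66° in the transition state and about 155° at the end. The torsion O4-C6-N7-C1 reads -71° at the saddle, against about -160° at the start and about 0° at the end.

B: Where do those groups point halfway through the turn?

A: At the saddle point both groups on N7 lean toward O4, one on each face of the carbonyl plane.

B: Does the turning bond keep its length, and what happens at N7 and around the carbonyl?

A: C6-N7 is 1.36 Å at the start, 1.42 Å at the saddle point and 1.36 Å at the end. At the transition state the angle sum at N7 comes to about 345°; it is 357° at the start and 355° at the end. At the start C6-O4 is 1.22 Å, at the saddle point 1.21 Å, at the end 1.22 Å.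

B: Does the thiazole stay still while all this goes on?

A: The group joined through C6-C2 turns as well. The tilt about C6-C2, counted from flat, moves from about 25° through about 0° in the transition state to about 25°. C6-C2 comes to 1.49 Å in the transition structure, against 1.50 Å at the start and 1.50 Å at the end.

B: That covers the shape. What stands behind the energies?

A: The potential mimics ωB97M-V with def2-TZVPD.

B: What does the turn cost, then, and on which scale do we read it?

A: Numbers mean gas-phase electronic energy, measured from the first minimum. The turn passes over a saddle point 17.5 kcal/mol above the start. The path started from one initial conformer.

B: How do the start and the end compare?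

A: End minus start comes to 0.4 kcal/mol, and the two count as level.

B: Is this the only path for C6-N7?

A: Only one of the two paths over the top was computed.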